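Start with what sits on the reacting atoms. In `Br[C:7](=[CH2:3])[CH:5]=[O:9]` a methylene end, C3, is joined to C7, which carries the bromine. C7 is also joined to the aldehyde carbon C5, whose oxygen is O9. In `CCO[CH:1]=[CH2:2]` the ethoxy group stands on C1, and C2 is the methylene end of the alkene. The product `CCO[C@@H:1]1[CH2:3][C:7](Br)=[CH:5][O:9][CH2:2]1` is a six-membered ring. Two bonds form, C3-C1 and O9-C2. C7-C5 rises to a double bond, while C3-C7, C5-O9 and C1-C2 each drop to a single bond. At the transition state the reacting atoms form a ring of six atoms, and its shape is exo.

The forecaster reasoned that the aldehyde oxygen and the bromine make the four-atom partner electron-poor, and that the ethoxy group makes the alkene a good match for it. It reasoned that the ethoxy group would steady positive charge growing on C1, and that O9 would take up negative charge. From this the forecaster expected an easy climb compared with an all-carbon ring closure of plain partners. For the energy balance the forecaster argued that two pi bonds are traded for two sigma bonds, and that the energy released should be clear.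

Now the numbers need a convention: barriers are counted from the separated molecules; unless something else is named they are given in electronic energy, in the gas phase, at ωB97M-V/def2-TZVP//B3LYP-D3(BJ)/def2-SVP. For this saddle point the calculation finds a barrier of 31.9 kcal/mol in electronic energy above the separated molecules at ωB97M-V/def2-TZVP//B3LYP-D3(BJ)/def2-SVP in the gas phase. On the height of the climb, the blind forecast of 15.0 kcal/mol for the barrier in electronic energy above the separated molecules at ωB97M-V/def2-TZVP//B3LYP-D3(BJ)/def2-SVP in the gas phase was 16.9 kcal/mol too low. Across the whole step the result is a reaction energy of -27.7 kcal/mol in electronic energy between the separate, relaxed molecules of the two sides at ωB97M-V/def2-TZVP//B3LYP-D3(BJ)/def2-SVP in the gas phase. The blind forecast of -24.0 kcal/mol for the reaction energy in electronic energy between the separate, relaxed molecules of the two sides at ωB97M-V/def2-TZVP//B3LYP-D3(BJ)/def2-SVP in the gas phase was 3.7 kcal/mol too high.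

That same saddle point can be quoted in other kinds of energy. With the vibrations counted in, going from electronic energy to electronic energy with zero-point energy at B3LYP-D3(BJ)/def2-SVP in the gas phase raises the barrier, counted from the separated molecules, by 2.0 kcal/mol. As to the enthalpy, going from electronic energy to enthalpy at B3LYP-D3(BJ)/def2-SVP in the gas phase raises the barrier, counted from the separated molecules, by 1.1 kcal/mol. Then comes the free energy: going from electronic energy to free energy (harmonic, 1 atm) at B3LYP-D3(BJ)/def2-SVP in the gas phase raises the barrier, counted from the separated molecules, by 15.5 kcal/mol. Soft vibrations can be handled another way. In the treatment after Grimme the entropy of each vibration lies between that of a harmonic oscillator and that of a free rotor, closer to the rotor the softer the vibration is, while zero-point energy and enthalpy stay harmonic. Treated so, the step has a barrier of 47.9 kcal/mol in free energy (low modes after Grimme, 1 atm) above the separated molecules at ωB97M-V/def2-TZVP//B3LYP-D3(BJ)/def2-SVP in the gas phase. At the other standard state it has a barrier of 46.0 kcal/mol in free energy (low modes after Grimme, 1 M) above the separated molecules at ωB97M-V/def2-TZVP//B3LYP-D3(BJ)/def2-SVP in the gas phase.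

What remains is the starting point of the count. The two partners form a complex on the way in, and from there the computed value is a barrier of 34.7 kcal/mol in electronic energy above the complex of the two partners at ωB97M-V/def2-TZVP//B3LYP-D3(BJ)/def2-SVP in the gas phase. For the level of the geometry, counted from the complex of the two partners the barrier in electronic energy at B3LYP-D3(BJ)/def2-SVP in the gas phase is 5.6 kcal/mol higher than counted from the separated molecules. One caution: in a basis of this size each partner borrows the other's basis functions once the two are close, which lowers the complex and the transition state by a few kcal/mol against the separated molecules (basis-set superposition).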